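Draw the two partners and the reacting atoms are easy to find. In `[S-:5][N+:3]#[C:1]c1ccc(Cl)cc1` a para-chlorophenyl ring sits on C1, C1 is joined to N3, and N3 is joined to S5. This molecule meets a terminal alkyne, `[CH:6]#[C:7]C1CC1` in one member and `[CH:6]#[C:7]C` in the other. C6 is the end that carries hydrogen, and C7 carries the group. C1-C7 forms and S5-C6 forms, closing a ring of C1, N3, S5, C6 and C7. The one change is the group on C7: cyclopropyl in one member, methyl in the other. It sits directly on an atom that gains a bond, and the ring puts it next to the aryl-bearing C1.

The forecaster reasoned that two effects would compete. The forecaster thought the cyclopropyl group would take up a little more room beside C1 and might push the barrier up slightly. The forecaster reasoned that its bent ring bonds would overlap with the alkyne pi system and raise the occupied frontier orbital. It argued that this should improve the contact with the empty orbital of an electrophilic dipole. The forecaster judged the penalty for room to be minor and largely common to both groups. The forecaster concluded that the cyclopropyl member would have the lower barrier, and it guessed a figure for the gap.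

As a convention for everything below, barriers are counted from the separated molecules; unless something else is named they are given in electronic energy, in the gas phase, at ωB97M-V/def2-TZVP//B3LYP-D3(BJ)/def2-SVP. For the direction of the effect, the blind forecast that the cyclopropyl member would have the lower barrier holds: the barrier in electronic energy above the separated molecules at ωB97M-V/def2-TZVP//B3LYP-D3(BJ)/def2-SVP in the gas phase for the cyclopropyl member, 11.9 kcal/mol, is lower than that for the methyl member, 13.3 kcal/mol. The blind forecast of 1.2 kcal/mol for the gap by which the cyclopropyl member would lie below the other, both barriers taken in electronic energy above the separated molecules at ωB97M-V/def2-TZVP//B3LYP-D3(BJ)/def2-SVP in the gas phase, came out 0.2 kcal/mol too small, which counts as a hit. Put as one step across the pair, the barrier in electronic energy above the separated molecules at ωB97M-V/def2-TZVP//B3LYP-D3(BJ)/def2-SVP in the gas phase of the cyclopropyl member lies 1.4 kcal/mol below that of the methyl member.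

Now the transition state of each member. The group stands on C7. The bond to ask about next is C1-C7, then S5-C6. By bond order is meant the Wiberg bond order in the IAO basis, at B3LYP-D3(BJ)/def2-SVP. Setting the two members side by side, the two members are about the same in the C1-C7 distance, the S5-C6 distance, the mean share of their change in bond order that the two forming bonds have made and the synchronicity, all at the transition state. Bond against bond, at the transition state of the cyclopropyl member, S5-C6 and C1-C7 are about equally far along, and at the transition state of the methyl member, S5-C6 and C1-C7 are about equally far along. The transition state is early in both members.

The ring is closed at the end of the step, and the reaction energy in electronic energy between the separate, relaxed molecules of the two sides at ωB97M-V/def2-TZVP//B3LYP-D3(BJ)/def2-SVP in the gas phase for the cyclopropyl member, -85.7 kcal/mol, is lower than that for the methyl member, -84.4 kcal/mol. A second pair of barriers stands beside the first: the barrier in electronic energy above the separated molecules at B3LYP-D3(BJ)/def2-SVP in the gas phase for the cyclopropyl member, 8.6 kcal/mol, is lower than that for the methyl member, 9.9 kcal/mol.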